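The groups on and next to the reacting atoms can be read from the drawing: `C[C@@:4]1(c2ccc(Cl)cc2)[CH2:5][C:1](=O)[O:3]1>>C[C:4](c1ccc(Cl)cc1)=[CH2:5].O=[C:1]=[O:3]`. As drawn, from left to right, this step is a loss of carbon dioxide from a beta-lactone ([2+2] cycloreversion to an alkene). The reactant `C[C@@:4]1(c2ccc(Cl)cc2)[CH2:5][C:1](=O)[O:3]1` has a four-membered ring made up of C4, C5, C1 and O3. Besides its ring bonds to O3 and C5, C4 carries a methyl group and a para-chlorophenyl group, whose chlorine stands para to C4. C4 bears no hydrogen and is the one stereocentre of the molecule. C5 is a methylene carbon lying between C4 and C1. C1 is the carbonyl carbon of the lactone, bonded to O3 and to an exocyclic oxygen. O3 is the ring oxygen, joined by single bonds to C1 and C4. Two bonds break, C5-C1 and C4-O3. C5-C4 rises to a double bond in the alkene `[CH2:5]=[C:4](C)c1ccc(Cl)cc1`, which has no stereocentre; there the methyl and para-chlorophenyl groups share C4, and C5 is a terminal methylene. O3-C1 rises to a double bond in carbon dioxide `O=C=O`. As its zero a barrier has the reactant at its lowest located minimum; the barriers told here are electronic energies, all at B3LYP-D3(BJ)/def2-SVP; a solvent model enters by single points alone, on the geometries optimised in the gas phase. For this step the calculation gives a barrier of 30.5 kcal/mol in the gas phase and of 23.7 kcal/mol in a conductor-like polarizable continuum model of acetonitrile: the change of medium shifts the barrier by -6.8 kcal/mol. Among the steps counted for the class, 172 in all, eight of ten shifts lie from -6.8 kcal/mol to -0.6 kcal/mol, around a median of -4.1 kcal/mol; this step belongs to those counted and lies at the lower edge of that span. If a further step of this class is in question, its barrier in the gas phase less 4.1 kcal/mol stands for the one in the conductor-like model of acetonitrile; the margin on that is 3.5 kcal/mol, the farthest that the span runs from its median; what the margin covers is the shift's spread among the counted steps, not a model's error; with 3.5 kcal/mol of margin on 4.1 kcal/mol, eight cases of ten share the sign of the shift, while its size runs from -6.8 kcal/mol to -0.6 kcal/mol. This step's barrier by the rule is 30.5 kcal/mol less 4.1 kcal/mol, which is 26.4 kcal/mol, beside 23.7 kcal/mol computed in the conductor-like model of acetonitrile, so that 2.7 kcal/mol lies between the two, inside the margin; with nothing taken off the gap would be 6.8 kcal/mol.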